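`[H]/[N:5]=[C:7](/C=C)C[CH:9](C)[NH2:3]`

Which bonds among C7, N5, C9 and N3 have to be made and broken in `[H]/[N:5]=[C:7](/C=C)C[CH:9](C)[NH2:3]>>C=C[C:7]1([NH:5][NH2:3])C[CH:9]1C`, and what barrier does the calculation give for that change?

In this step a carbon-carbon bond forms, a nitrogen-nitrogen bond forms, a carbon-nitrogen bond breaks and a carbon-nitrogen double bond becomes a single bond; the steps of its class, steps that start from one molecule, taken from two public data sets and computed anew, all share this pattern of bonds between the same elements. Membership goes by the changing bonds and by which of them share an atom, not by what else the molecule bears; the largest member has 10 non-hydrogen atoms.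

Let us go through it patiently, beginning with the reactant, an open-chain molecule with two nitrogen groups. One of them is an imine: N5 carries one hydrogen and a double bond to C7. C7 has no hydrogen of its own. Its other two substituents are a vinyl group and a methylene group, and that methylene group links it to C9. C9 carries a hydrogen, a methyl group and the primary amino group, whose nitrogen is N3 with its two hydrogens.

Four bonds change among these four atoms. C9-N3 breaks, N3-N5 is a new bond, C9-C7 forms, and C7-N5 drops to a single bond. At the saddle point the reacting atoms C7, N5, N3 and C9 form a ring of four atoms.

The product is a cyclopropane: C7, C9 and the methylene carbon make up a new three-membered ring. C7 bears the vinyl group and N5 on that ring, and N5 and N3 now form a hydrazine chain, with one hydrogen on N5 and two on N3.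

Electronic energies in the gas phase, barriers from the minimum at the reactant end of the path; both levels on geometries from B3LYP-D3(BJ)/def2-SVP. Between M06-2X/def2-TZVP and ωB97M-V/def2-TZVP this step's barrier moves by +0.2 kcal/mol: from 97.1 kcal/mol to 97.3 kcal/mol. The class's own record, 35 steps computed alike: a median move of -0.7 kcal/mol, eight of ten from -2.1 kcal/mol to +0.2 kcal/mol: this step lies at the upper edge of that span. Here the allowance outweighs the class's median move, -0.7 kcal/mol; for a next step computed alike expect the barrier at ωB97M-V/def2-TZVP within 1.4 kcal/mol of its barrier at M06-2X/def2-TZVP plus the class's median: in the class itself that held for eight of ten or more of the steps. Left as it stands, this step's 97.1 kcal/mol at M06-2X/def2-TZVP lies 0.2 kcal/mol from its barrier at ωB97M-V/def2-TZVP; with the median added the sum reads 96.4 kcal/mol and misses by 0.9 kcal/mol: within the allowance; on this step the median added makes the miss larger, not smaller. This step is itself among the 35 steps counted.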